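Which groups sit at the reacting atoms of `N#CC[C:6]#[N+:5][S-:4].C[CH:9]=[O:8]>>C[C@H:9]1[C:6](CC#N)=[N:5][S:4][O:8]1`? In `N#CC[C:6]#[N+:5][S-:4]`, C6 carries a cyanomethyl group and a triple bond to N5, and N5, formally positive, carries S4, formally negative. In `C[CH:9]=[O:8]`, C9 carries a methyl group, a hydrogen and a double bond to O8.

The step drawn here, read from left to right, is a 1,3-dipolar cycloaddition of a nitrile sulfide to a carbonyl group. This way round is one of two ways in which these two partners could add; calculation alone does not settle which way such partners take in an experiment.

Which bonds change between these atoms? C6-C9 forms, joining the two carbons, and S4-O8 forms, joining sulfur to the carbonyl oxygen. In the same step the triple bond C6-N5 becomes a double bond, and C9-O8 drops to a single bond.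

What is new in `C[C@H:9]1[C:6](CC#N)=[N:5][S:4][O:8]1`? A five-membered ring now holds sulfur between nitrogen and oxygen, and the formal charges are gone. C9 has become a stereocentre, bearing O8 and C6 beside its methyl group and hydrogen.

On geometries from B3LYP-D3(BJ)/def2-SVP throughout: electronic energies in the gas phase, with barriers from the separated molecules. +2.1 kcal/mol: by so much this step's barrier moves from B3LYP-D3(BJ)/def2-SVP, 11.9 kcal/mol, to B3LYP-D3(BJ)/def2-TZVP, 14.0 kcal/mol. Computed alike, 52 steps of its class show a median move of +3.3 kcal/mol; eight of ten moves range from +2.4 kcal/mol to +4.2 kcal/mol: this step lies under the lower end of that span. For a next step of this class computed alike: add the class's median to the barrier at B3LYP-D3(BJ)/def2-SVP and allow for 0.9 kcal/mol: in eight of ten or more of these steps the sum lay that near the barrier at B3LYP-D3(BJ)/def2-TZVP. Taken as it is, this step's barrier at B3LYP-D3(BJ)/def2-SVP misses the one at B3LYP-D3(BJ)/def2-TZVP by 2.1 kcal/mol; the sum comes to 15.2 kcal/mol with the median, 1.2 kcal/mol away: outside the allowance. The 52 steps counted do not include this step.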